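`COc1ccc([C@H:6]2[CH2:9][CH:7]=[N:8]2)cc1>>COc1ccc(/[CH:6]=[N:8]/[CH:7]=[CH2:9])cc1`

`Fc1ccc([C@@H:6]2[CH2:9][CH:7]=[N:8]2)cc1>>Fc1ccc(/[CH:6]=[N:8]/[CH:7]=[CH2:9])cc1`

One class holds both reactions shown: taken from left to right as drawn, either one is a four-electron ring opening of a 1-azetine.

The same four atoms carry the bond changes in both reactions: C6, C9, C7 and N8. On the left-hand side of the 4-methoxyphenyl member and of the 4-fluorophenyl member stands a ring built from them: C6 is joined to C9 and to N8, C9 is a methylene carbon joined on to C7, and C7 carries a double bond to N8. On the right-hand side of each stands an open chain running C6, N8, C7, C9, with a double bond at each end of it and a terminal methylene at C9.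

C9-C6 breaks, so the ring is open. C7-N8 drops to a single bond. N8-C6 rises to a double bond, and C9-C7 rises to a double bond.

The one group changed is the aryl group on C6: 4-methoxyphenyl in the one member, 4-fluorophenyl in the other. On both sides it sits right on C6, an atom whose bonds change. The methoxy group and the fluorine themselves sit further off, on the phenyl ring carbon para to the one bonded to C6.

In the solvent model no structure is relaxed again: reactants and products stand as optimised in the gas phase; reaction energies are ranked with their signs, the more negative being the lower, and not ranked at 1.0 kcal/mol or less apart; either member's reaction energy is a difference between the reactant and the product, each at its lowest located minimum: right-hand side less left-hand side; neither the kind of energy nor the level changes: each number is an electronic reaction energy at B3LYP-D3(BJ)/def2-SVP.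

In the gas phase, -17.0 kcal/mol is computed as the reaction energy of the 4-methoxyphenyl member, -16.2 kcal/mol as that of the 4-fluorophenyl member: a difference of 0.8 kcal/mol, too close to call.

In a conductor-like polarizable continuum model of acetonitrile the reaction energy of the 4-methoxyphenyl member is -16.5 kcal/mol and that of the 4-fluorophenyl member -15.3 kcal/mol: a difference of 1.2 kcal/mol, and the 4-methoxyphenyl member lies lower.

The difference, the 4-fluorophenyl member's reaction energy less the 4-methoxyphenyl member's, is what a formal exchange would cost or give: the 4-fluorophenyl member's reaction forwards together with the 4-methoxyphenyl member's backwards.

The shifts from the gas phase to the conductor-like model of acetonitrile are +0.5 kcal/mol (the 4-methoxyphenyl member) and +0.9 kcal/mol (the 4-fluorophenyl member); the difference between the two changes by 0.4 kcal/mol, from +0.8 kcal/mol to +1.2 kcal/mol.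

Within the class (313 counted pairs from 264 reactions), by size, reaction energies shift by 0.9 kcal/mol in the median and differences change by 0.4 kcal/mol; eight in ten differences change by no more than 0.8 kcal/mol; a lower member can be named in the gas phase in 232 pairs: in the conductor-like model of acetonitrile the same member is lower in 218, the other in none, and the call is too close in 14; this pair is one of the pairs counted for the class.

If a pair is a new one of this class, the difference in the conductor-like model of acetonitrile can be put equal to the one in the gas phase, a rule that is off by 0.8 kcal/mol or less eight times out of ten; the ranking is kept in 218 of 232 ranked pairs; one reaction energy alone shifts by 0.9 kcal/mol in the median, at least double the 0.4 kcal/mol of a difference; the 0.8 kcal/mol reflects how the differences scatter, not how accurate the continuum model is.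

Held against that rule, this pair's difference changes by 0.4 kcal/mol, within the rule's 0.8 kcal/mol; no ranking can be given in the gas phase; in the conductor-like model of acetonitrile the 4-methoxyphenyl member is the lower.

How often such an estimate holds was counted on some computed cases of the class; for further cases it may hold less often.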